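The bonds to be made and broken in this step can be read from the labelled reaction `CC[C:5](/[CH:7]=[N:1]/c1ccccc1OC)=[N+:6]=[N-:3]>>CC[c:5]1[cH:7][n:1](-c2ccccc2OC)[n:3][n:6]1`. As drawn, from left to right, this step is a ring closure of an alpha-diazoimine to a 1,2,3-triazole. One new bond is drawn, N1-N3, and no pair of atoms bonded on the left is parted on the right. The molecule on the left is an open chain that carries a single ring, a benzene ring. Its carbon C5 bears an ethyl group and is bonded to C7 and to the diazo group. In that group N6 is the central nitrogen, with a formal positive charge, and N3 is the terminal nitrogen, with a formal negative charge. C7 carries one hydrogen and is double-bonded to the imine nitrogen N1. N1 bears the benzene ring, which has a methoxy group ortho to N1. N1 and N3 are the two ends of a five-atom chain that runs through C7, C5 and N6. The molecule on the right is neutral, with no formal charges, and its new ring has five members: two carbons, C5 and C7, and three nitrogens, N1, N3 and N6. The N1-N3 bond closes this ring. In a Kekulé drawing of the ring, N1-C7 and C5-N6 drop to single bonds and C7-C5 rises to a double bond. N1 is now bonded to three atoms: C7, N3 and a carbon of the benzene ring. N3 has N1 and N6 as its two neighbours. All energies are electronic energies in the gas phase; each reaction energy is taken between the minima at the two ends of the path; the geometries come from B3LYP-D3(BJ)/def2-SVP and stay the same at both levels. For this step the calculation gives a reaction energy of -20.4 kcal/mol at B3LYP/def2-SVP and of -21.3 kcal/mol at B3LYP-D3(BJ)/def2-SVP: a shift of -0.9 kcal/mol. Among the 39 steps counted for this class, the median shift is -0.9 kcal/mol and eight of ten fall between -1.2 kcal/mol and -0.8 kcal/mol; not among those counted, this step lies inside that span. For a further step of this class, the reaction energy at B3LYP-D3(BJ)/def2-SVP is estimated as the one at B3LYP/def2-SVP less 0.9 kcal/mol; 0.3 kcal/mol is the margin, that span's farthest reach from its median; the margin is on the shift between the two levels alone, not on how accurate either level is. Worked on this step, -20.4 kcal/mol less 0.9 kcal/mol makes -21.3 kcal/mol: the value at B3LYP-D3(BJ)/def2-SVP, to the tenth; without the median shift the two values lie 0.9 kcal/mol apart.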